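The question is which bonds change in the step `c1cnc2c(c1)cc(C(=O)N(c1c(N)ccc[c:7]1)C[CH:6]=[CH2:3])cc2>>c1cc(c2[c:7](c1)[CH2:3][CH:6]CN2C(=O)c1ccc2c(c1)cccn2)N`, what the transition state looks like and how high the barrier is.

C7 is the radical carbon of the benzene ring, and it carries no hydrogen. One ring neighbour of C7 bears the amide nitrogen, and the ring carbon beyond that neighbour bears the amino group. The amide nitrogen also carries the allyl group and an acyl group built on a quinoline ring system. In the allyl group, C6 is the inner alkene carbon, joined to the methylene group on nitrogen, and C3 is the terminal carbon. C3 and C6 share the double bond.

The reaction is a six-membered ring closure by an aryl radical onto an allyl group.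

As drawn, C3-C7 is the new bond, C3-C6 turns into a single bond, and the radical centre of the product is C6. No drawn bond breaks.

The double bond has C3-C6 at 1.32 Å in the path's first minimum. How long are the two bonds at the transition state? The calculation yields a C3-C7 distance of 2.33 Å in the transition structure, with a C3-C6 distance of 1.35 Å in the transition structure. The closed ring has C3-C7 of length 1.51 Å at the product end of the path, with C3-C6 of length 1.49 Å at the path's end.

How large is the barrier, and where does the step finish? For the energies, barriers start from the path's first minimum, as gas-phase electronic energy. Both geometries and energies were obtained with OrbMol v2, a neural network potential. The ring closure has a barrier of 4.9 kcal/mol. It comes with a reaction energy that comes to -38.8 kcal/mol from one end of the path to the other. A single starting conformer stands behind the barrier. The potential aims to copy ωB97M-V/def2-TZVPD.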